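`C[CH2:7][OH:4].C/[N:2]=[CH:1]/C1OCCO1>>C[CH:7]=[O:4].C[NH:2][CH2:1]C1OCCO1`

`C[CH2:7][OH:4].C/[N:2]=[CH:1]/c1cccnc1>>C[CH:7]=[O:4].C[NH:2][CH2:1]c1cccnc1`

As drawn, from left to right, either reaction is an uncatalysed transfer of two hydrogens from an alcohol to an imine.

The 1,3-dioxolan-2-yl member and the 3-pyridyl member share the alcohol, ethanol, and the reacting unit of the imine, in which N2 carries a methyl group and is double-bonded to C1, and C1 carries one hydrogen. In ethanol, C7 bears a methyl group, the oxygen O4 and the hydrogen H7, while O4 bears the hydrogen H4. Two bonds form, H7-C1 and H4-N2, and two break, H7-C7 and O4-H4. C7-O4 rises to a double bond, and C1-N2 drops to a single bond. The one group that is changed sits directly on C1, an atom that gains a bond to hydrogen. In the 1,3-dioxolan-2-yl member this group is a saturated five-membered ring with two oxygens, joined to C1 through the ring carbon between them. In the 3-pyridyl member it is a pyridine ring, six-membered with one nitrogen, joined to C1 through a ring carbon separated from that nitrogen by one further carbon. Both reactions give acetaldehyde, which holds C7 and O4 in its carbonyl group. The second product is a secondary amine: N2 carries the former H4 and the methyl group, and C1 is a methylene carbon bearing the changed group.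

For either member a barrier is the height above the separated molecules; which barrier is the lower is said only for gaps over 1.0 kcal/mol; every barrier below is computed at B3LYP-D3(BJ)/def2-SVP in the gas phase; both kinds of energy are computed on one set of geometries, optimised at B3LYP-D3(BJ)/def2-SVP, with the harmonic frequencies from there; to get the zero-point-corrected energy, the harmonic vibrations' zero-point energy is added to the electronic energy. In electronic energy the calculation gives 16.6 kcal/mol for the 1,3-dioxolan-2-yl member and 19.9 kcal/mol for the 3-pyridyl member: the two lie 3.3 kcal/mol apart, and the 1,3-dioxolan-2-yl member has the lower barrier. In the zero-point-corrected energy one finds a barrier of 14.6 kcal/mol for the 1,3-dioxolan-2-yl member and of 17.9 kcal/mol for the 3-pyridyl member: the two lie 3.3 kcal/mol apart, and the 1,3-dioxolan-2-yl member has the lower barrier. Going from electronic energy to the zero-point-corrected energy, the barrier of the 1,3-dioxolan-2-yl member moves by -2.0 kcal/mol, that of the 3-pyridyl member by -2.0 kcal/mol; the gap, the 3-pyridyl member's barrier less the 1,3-dioxolan-2-yl member's, stays at +3.3 kcal/mol: unchanged to the tenth. Among 192 counted pairs that 189 reactions of the class form, the sizes of the moves have these medians: 1.6 kcal/mol for a barrier, 0.2 kcal/mol for a gap; for eight of ten gaps the move is 0.6 kcal/mol or less; of the 103 pairs whose gap is called in electronic energy, the order in the zero-point-corrected energy is the same in 94, the reverse in none and too close to call in 9; this pair is among those counted. For a further pair of this class, take the gap in electronic energy as the estimate of the gap in the zero-point-corrected energy, usually to within 0.6 kcal/mol; the barriers themselves move at least twice as far: 1.6 kcal/mol in the median against 0.2 kcal/mol; what is counted is what the change of the kind of energy does to a pair's gap, not the error of the harmonic treatment. For this pair the gap's move is 0.0 kcal/mol: within the 0.6 kcal/mol that covers eight cases of ten; the pair's order holds: the 1,3-dioxolan-2-yl member has the lower barrier in electronic energy and in the zero-point-corrected energy.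

How often such an estimate holds was counted on some computed cases of the class; for further cases it may hold less often.

Outside that comparison, on the same geometries, the more reliable ωB97M-V/def2-TZVP gives electronic barriers of 28.7 kcal/mol for the 1,3-dioxolan-2-yl member and 30.0 kcal/mol for the 3-pyridyl member.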